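`C[C@H:2]1[N:7]=[N:9][CH2:4][CH:1]=[C:3]1C(F)(F)F`

The reactant is a six-membered ring of C2, N7, N9, C4, C1 and C3. N7 and N9 are joined by a double bond and lie between C2 and C4. C2 carries a methyl group and a hydrogen, and it is a stereocentre. Its ring neighbour C3 carries the trifluoromethyl group and has a double bond to C1. C4 is a methylene group, joined to N9 on one side and to C1 on the other. The step runs `C[C@H:2]1[N:7]=[N:9][CH2:4][CH:1]=[C:3]1C(F)(F)F>>C/[CH:2]=[C:3](/C(F)(F)F)[CH:1]=[CH2:4].[N:7]#[N:9]`. Reading the two sides against each other, C2-N7 and C4-N9 break, and N7 and N9 leave the carbon chain as dinitrogen. N9-N7 rises to a triple bond. C2-C3 rises to a double bond, C1-C4 rises to a double bond, and C3-C1 drops to a single bond. The methyl group stays on C2, and the trifluoromethyl group stays on C3.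

As drawn, from left to right, this step is a retro-Diels-Alder loss of dinitrogen from a 3,6-dihydropyridazine to a diene.

The saddle point of this step and the minima on both sides were optimised at B3LYP-D3(BJ)/def2-SVP. Each of the five other levels named here is a single point on those geometries. How high is the barrier to this loss of dinitrogen, and how far does that number differ from one level to another? How much energy do the two sides differ by at each level? Unless something else is named, an energy here is an electronic energy at B3LYP-D3(BJ)/def2-SVP in the gas phase, and a barrier is counted from the reactant at its lowest located minimum.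

The shifts come first, one level at a time. Set against B3LYP-D3(BJ)/def2-SVP, M06-2X/6-311+G(d,p)//B3LYP-D3(BJ)/def2-SVP raises the barrier, counted from the reactant at its lowest located minimum, by 2.0 kcal/mol, both in electronic energy in the gas phase. Two further levels share a functional and differ in basis set. For the first of this pair, set against B3LYP-D3(BJ)/def2-SVP, PBE0-D3(BJ)/def2-SVP//B3LYP-D3(BJ)/def2-SVP raises the barrier, counted from the reactant at its lowest located minimum, by 4.3 kcal/mol, both in electronic energy in the gas phase. For the second, set against B3LYP-D3(BJ)/def2-SVP, PBE0-D3(BJ)/def2-TZVP//B3LYP-D3(BJ)/def2-SVP raises the barrier, counted from the reactant at its lowest located minimum, by 2.5 kcal/mol, both in electronic energy in the gas phase. The remaining two levels share a basis set and differ in functional. Taking the first of these, set against B3LYP-D3(BJ)/def2-SVP, ωB97M-V/def2-TZVP//B3LYP-D3(BJ)/def2-SVP raises the barrier, counted from the reactant at its lowest located minimum, by 3.4 kcal/mol, both in electronic energy in the gas phase. For the second, set against B3LYP-D3(BJ)/def2-SVP, ωB97X-D/def2-TZVP//B3LYP-D3(BJ)/def2-SVP raises the barrier, counted from the reactant at its lowest located minimum, by 4.2 kcal/mol, both in electronic energy in the gas phase.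

The barriers themselves come next, in the same order of levels and headed by the level of the geometry. Keeping the structures of the saddle point and of the minima on both sides as B3LYP-D3(BJ)/def2-SVP gave them, the barrier in electronic energy above the reactant at its lowest located minimum in the gas phase is 12.5 kcal/mol at B3LYP-D3(BJ)/def2-SVP, 14.5 kcal/mol at M06-2X/6-311+G(d,p), 16.8 kcal/mol at PBE0-D3(BJ)/def2-SVP, 15.0 kcal/mol at PBE0-D3(BJ)/def2-TZVP, 15.9 kcal/mol at ωB97M-V/def2-TZVP and 16.7 kcal/mol at ωB97X-D/def2-TZVP.

Now the two sides of the reaction, with `C[C@H]1N=NCC=C1C(F)(F)F` on the left and the diene `C=C/C(=C\C)C(F)(F)F` and dinitrogen `N#N` on the right. The level of the geometry yields a reaction energy in electronic energy between the separate, relaxed molecules of the two sides at B3LYP-D3(BJ)/def2-SVP in the gas phase that comes to -30.3 kcal/mol. The first single point on those structures gives a reaction energy in electronic energy between the separate, relaxed molecules of the two sides at M06-2X/6-311+G(d,p)//B3LYP-D3(BJ)/def2-SVP in the gas phase that comes to -35.2 kcal/mol. From the pair that shares a functional comes a reaction energy in electronic energy between the separate, relaxed molecules of the two sides at PBE0-D3(BJ)/def2-SVP//B3LYP-D3(BJ)/def2-SVP in the gas phase that comes to -22.7 kcal/mol, and beside it stands a reaction energy in electronic energy between the separate, relaxed molecules of the two sides at PBE0-D3(BJ)/def2-TZVP//B3LYP-D3(BJ)/def2-SVP in the gas phase that comes to -27.2 kcal/mol. The remaining pair supplies a reaction energy in electronic energy between the separate, relaxed molecules of the two sides at ωB97M-V/def2-TZVP//B3LYP-D3(BJ)/def2-SVP in the gas phase that comes to -35.4 kcal/mol, and beside it stands a reaction energy in electronic energy between the separate, relaxed molecules of the two sides at ωB97X-D/def2-TZVP//B3LYP-D3(BJ)/def2-SVP in the gas phase that comes to -33.6 kcal/mol.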